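Take the step `CC(C)(c1ccoc1)[C:7]#[CH:9].C[BH:8]C>>CC(C)(c1ccoc1)[C:7](=[CH2:9])[B:8](C)C` and ask yourself which bonds among C7, C9, B8 and H8 have to be made and which broken. As drawn, from left to right, this step is a hydroboration of an alkyne by a free monomeric borane, boron and hydrogen adding to one side over four centres. You need two new bonds, C7-B8 and C9-H8, and you lose one, B8-H8. Where does each atom start? On the left you have two molecules. One is `[CH:9]#[C:7]C(C)(C)c1ccoc1`, a terminal alkyne: C9 carries one hydrogen and is triply bonded to C7. C7 is also bonded to a carbon that bears two methyl groups and a furan. That furan is a five-membered ring of four carbons and one oxygen, attached through a ring carbon with no bond to the oxygen. The other molecule is `C[BH:8]C`, dimethylborane: B8 carries two methyl groups and H8. And what do you have on the right? One molecule, `[CH2:9]=[C:7]([B:8](C)C)C(C)(C)c1ccoc1`. H8 passes from B8 to C9, which now carries two hydrogens as a methylene end. B8 is bonded to C7, the inner alkene carbon, and its three neighbours are all carbons: C7 and the two methyl carbons. C7-C9 is drawn double here.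

A reaction energy is the difference between the separate, relaxed molecules of the two sides; the comparison is of electronic energies in the gas phase; the geometries come from B3LYP-D3(BJ)/def2-SVP and stay the same at both levels. From M06-2X/def2-TZVP to ωB97M-V/def2-TZVP this step's reaction energy goes from -45.7 kcal/mol to -47.5 kcal/mol: the reaction energy shifts by -1.8 kcal/mol. Within the class, over 104 counted steps, the median shift is -1.9 kcal/mol, with eight of ten between -2.3 kcal/mol and -1.4 kcal/mol; this step is among those counted and lies inside that span. With a further step of this class in hand, the class's rule gives that step's reaction energy at ωB97M-V/def2-TZVP as the one at M06-2X/def2-TZVP less 1.9 kcal/mol, usually to within 0.5 kcal/mol, that span's farthest reach from its median; what the margin covers is the shift's spread among the counted steps, not the error of either level. For this step the rule yields -45.7 kcal/mol less 1.9 kcal/mol, that is -47.6 kcal/mol; the calculation at ωB97M-V/def2-TZVP has -47.5 kcal/mol, 0.1 kcal/mol away, inside the margin.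

How often such an estimate holds was counted on some computed cases of the class; for further cases it may hold less often.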